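A diazo group and a ketone sit side by side in this molecule, and a bromoethyl chain hangs on the other side of the ketone: `O=[C:9]([CH:3]=[N+:6]=[N-:5])[CH2:7]CBr>>[N:5]#[N:6].O=[C:9]=[CH:3][CH2:7]CBr`. As drawn, from left to right, this step is a Wolff rearrangement.

On the left stands one molecule. C9 is the ketone carbon: it carries the oxygen, with C3 on one side and C7 on the other. C3 is the diazo carbon, with one hydrogen and a double bond to N6. N6 has a formal plus charge, and N5, at the end of the chain, has a formal minus charge. C7 is a methylene carbon with two hydrogens. The next carbon along the chain carries the bromine, two bonds from C7, and none of the bonds on that carbon changes in this step.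

On the right stand two neutral molecules. C3-N6 breaks, and N5 and N6 leave as a nitrogen molecule, in which N6-N5 rises to a triple bond. C7-C9 breaks and the new bond C7-C3 forms, so the methylene carbon C7 changes its neighbour, from the ketone carbon to the diazo carbon. C9-C3 rises to a double bond. The organic product is a ketene: C9 bears the oxygen and its double bond to C3, and C3 bears its hydrogen and the bromoethyl chain through C7.

In this class one molecule passes through the saddle point; level, geometries and harmonic frequencies: B3LYP-D3(BJ)/def2-SVP, gas phase; both barriers count from the reactant at its lowest located minimum. The energy that vibrations keep at absolute zero, the zero-point energy, differs between starting point and saddle point: that difference is added. This reaction's barrier: 44.7 kcal/mol in electronic energy, 40.9 kcal/mol with zero-point energy; the correction is -3.8 kcal/mol. Four in five of 104 counted reactions of the class show a correction from -3.9 kcal/mol to -3.3 kcal/mol, median -3.6 kcal/mol. What to try on a further reaction of the class: take off 3.6 kcal/mol, allow a margin of 0.3 kcal/mol; at least four cases in five stayed inside that. 44.7 kcal/mol less 3.6 kcal/mol leaves 41.1 kcal/mol; computed: 40.9 kcal/mol; the gap, 0.2 kcal/mol, lies inside the margin.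

How often such an estimate holds was counted on some computed cases of the class; for further cases it may hold less often.

With the geometries unchanged, a better level, ωB97M-V/def2-TZVP, gives this step an electronic barrier of 34.5 kcal/mol.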